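In `O=C(C(F)(F)F)[C:7]#[C:4][CH2:1][O:9][CH:5]=[CH2:3]>>O=C(C(F)(F)F)[C:7]([CH2:3][CH:5]=[O:9])=[C:4]=[CH2:1]` a trifluoroacetyl group, a ketone carbonyl carrying a trifluoromethyl group, sits directly on C7, and C7 is one end of the carbon-carbon triple bond. The step drawn here, read from left to right, is a propargyl Claisen-type [3,3]-sigmatropic rearrangement to an allene.

The reactant `[CH2:3]=[CH:5][O:9][CH2:1][C:4]#[C:7]C(=O)C(F)(F)F` is an open chain. Its other alkyne carbon, C4, bears the methylene carbon C1, which has two hydrogens and is bonded to the ether oxygen O9. On the other side of O9 stands a vinyl group: C5 carries one hydrogen and is double-bonded to the terminal methylene C3. So the chain runs C3, C5, O9, C1, C4, C7, and its two ends, C3 and C7, are the atoms that become bonded. C3 has two hydrogens and no substituent; C7 has the trifluoroacetyl group and no hydrogen. The ketone carbonyl and the three fluorines stand outside the chain of reacting atoms, and none of their bonds changes.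

One bond forms and one breaks. C3-C7 forms, joining the vinyl terminus to the alkyne carbon that bears the trifluoroacetyl group. O9-C1 breaks, cutting the ether link on its propargyl side. Four further bonds change in order as drawn. C5-O9 rises to a double bond. C3-C5 drops to a single bond. C1-C4 rises to a double bond. C4-C7 drops from a triple to a double bond. At the saddle point the six reacting atoms, C3, C5, O9, C1, C4 and C7, form a ring.

The product `[CH2:1]=[C:4]=[C:7]([CH2:3][CH:5]=[O:9])C(=O)C(F)(F)F` has two new features: an aldehyde at C5, linked through C3 to C7, and an allene running from C7 through C4 to the terminal methylene C1.

B3LYP-D3(BJ)/def2-SVP for energies, geometries and harmonic frequencies alike, an ideal gas at 298.15 K and 1 atm; in this class one molecule passes through the saddle point, and barriers count from the reactant at its lowest located minimum. From electronic to Gibbs free energy a barrier adds three changes: zero-point energy, thermal enthalpy, and entropy times minus the temperature. The barrier goes from 22.7 kcal/mol in electronic energy to 23.9 kcal/mol in free energy: by +1.2 kcal/mol. By itself the entropy term is +2.8 kcal/mol: on one molecule's way to the saddle point, translation and nearly all rotation stay as they were. 177 reactions counted for the class: a median correction of -0.6 kcal/mol, four in five between -1.4 kcal/mol and +0.5 kcal/mol; here it lies over that range. For a further reaction of the class: its electronic barrier less 0.6 kcal/mol, margin 1.1 kcal/mol: enough in at least four of five counted reactions. For this reaction the median correction gives 22.1 kcal/mol, the computed barrier 23.9 kcal/mol: a gap of 1.8 kcal/mol, outside the margin.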